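Faced with `[CH:5]#[N+:7][S-:6].c1cc([C:2]2=[CH:9]CCC2)ccn1>>c1cc([C@:2]23CCC[C@H:9]2[CH:5]=[N:7][S:6]3)ccn1`, the forecaster thought first of the small chain of carbon, nitrogen and sulfur on the left, which it judged high in energy and weakly bound. As drawn, from left to right, this step is a 1,3-dipolar cycloaddition of a nitrile sulfide to an alkene. Partner A is `[CH:5]#[N+:7][S-:6]`, which bears C5, S6 and N7, and partner B is `[CH:9]1=[C:2](c2ccncc2)CCC1`, which bears C2 and C9.

What can be read off the drawing before anything else is asked of it? Two bonds form, C5-C9 and S6-C2. C9-C2 drops to a single bond. C5-N7 is drawn triple on the left and double on the right. C2 bears the pyridine ring and C9 bears one hydrogen, and both belong to the carbon ring of partner B. S6 ends up on the carbon with the pyridine ring, and C5 ends up on the carbon with the hydrogen.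

A sceptic wants two things from these structures: what the step costs, and what its saddle point looks like. On the cost, the forecaster reasoned that partner A should react readily. It reasoned that the substitution at C2 and the lost conjugation with the pyridine ring would raise the barrier somewhat, but that the process would remain facile. On the geometry, the forecaster reasoned that sulfur would form a long bond. It expected C5-C9 to be the tighter contact and S6-C2 the looser one. The forecaster concluded that both forming bonds would stand beyond their final lengths and that the saddle point would be early.

What, then, does the climb cost? What follows is electronic energy at ωB97M-V/def2-TZVP on geometries from B3LYP-D3(BJ)/def2-SVP in the gas phase wherever nothing else is named, with each barrier counted from the separated molecules. On the geometries optimised at B3LYP-D3(BJ)/def2-SVP, the saddle point's and those of the minima on both sides, the barrier in electronic energy above the separated molecules in the gas phase comes to 2.1 kcal/mol at B3LYP-D3(BJ)/def2-SVP, 11.9 kcal/mol at B3LYP/6-31G(d), 8.1 kcal/mol at ωB97X-D/6-311+G(d,p), 9.5 kcal/mol at ωB97X-D/def2-TZVP and 8.3 kcal/mol at ωB97M-V/def2-TZVP. The blind forecast of 11.0 kcal/mol for the barrier in electronic energy above the separated molecules at ωB97M-V/def2-TZVP//B3LYP-D3(BJ)/def2-SVP in the gas phase lies 2.7 kcal/mol over the calculated value.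

What does each molecule pay to reach the geometry of the saddle point? The electronic distortion energy of partner B at B3LYP-D3(BJ)/def2-SVP in the gas phase, 4.6 kcal/mol, is smaller than that of partner A, 11.3 kcal/mol. Against that cost stands an electronic interaction energy of -13.7 kcal/mol between the two distorted partners at the transition state at B3LYP-D3(BJ)/def2-SVP in the gas phase. And what does the step as a whole deliver? The calculation arrives at a reaction energy of -51.1 kcal/mol in electronic energy between the separate, relaxed molecules of the two sides at ωB97M-V/def2-TZVP//B3LYP-D3(BJ)/def2-SVP in the gas phase.

Next the saddle point itself has to be examined: is it a genuine one, and does anything lie between it and the product? The optimised structure has a single imaginary frequency of 349i cm-1, and the path has a single stage. How far apart do the reacting atoms stand there? For the carbon pair, the path ends with a C5-C9 distance of 1.51 Å at the product end of the path, and the saddle point has a C5-C9 distance of 2.18 Å at the transition state. The forecast of 2.20 Å for C5-C9 is 0.02 Å longer than the calculated value and counts as a hit. For the sulfur contact, the path ends with an S6-C2 distance of 1.90 Å at the product end of the path, and the saddle point has an S6-C2 distance of 3.03 Å at the transition state. The forecast of 2.55 Å for S6-C2 is 0.48 Å shorter than the calculated value.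

Distances alone leave open how much bonding exists at that point, so the electrons have to be asked as well. Here the bond orders are of Wiberg's kind, in the IAO basis and the charges are IAO charges, at B3LYP-D3(BJ)/def2-SVP. The saddle point carries a C5-C9 bond order of 0.30 at the transition state and an S6-C2 bond order of 0.16. The bonds under change stand at a C5-N7 bond order of 2.22 and a C9-C2 bond order of 1.54. What share of the whole change do the new bonds show at this point? C5-C9 stands at 30% of its change in bond order, and S6-C2 stands at 18% of its change in bond order. The two forming bonds have made 24% of their change in bond order on average. The motion across the saddle point can be checked too: of the stretching of the two forming bonds in the imaginary mode, C5-C9 makes up 89%. Along the path S6-C2 lags behind C5-C9, with a synchronicity of 0.76 at the transition state.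

One question remains, the place of the saddle point on the path. The blind forecast that the transition state would be early holds: the saddle point is early.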